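`CC[c:2]1o[cH:9][cH:6][cH:7]1.FC(F)C[CH:8]=[O:1]`

Let me lay this out. Both reactions start from the same furan, `CC[c:2]1[cH:7][cH:6][cH:9]o1`, with an ethyl group on C2. Both bring an aldehyde to it, with C8 as the aldehyde carbon and O1 as its oxygen. In both aldehydes C8 carries a methylene.

I write out one member in full: `CC[c:2]1o[cH:9][cH:6][cH:7]1.FC(F)C[CH:8]=[O:1]>>CC[C@@:2]12O[C@@H:9]([CH:6]=[CH:7]1)[O:1][C@H:8]2CC(F)F`.

I read the bonds off that drawing. C2-C8 forms. C9-O1 forms. C8-O1 drops to a single bond. C2-C7 and C6-C9 drop to single bonds, and C7-C6 rises to a double bond. C2 and C9 stay joined through the furan oxygen. All of that is common to both reactions.

Now the one change. The difluoromethyl partner is `[O:1]=[CH:8]CC(F)F`. The fluoro partner is `[O:1]=[CH:8]CF`. The group that differs stands on the methylene. That methylene is bonded to C8, an atom that gains a bond. So the change sits on no reacting atom. It sits one atom further off than the position next to C8.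

I have three questions. What happens to the barrier? Does the change reach the bond at C8? Does it reach the bond at the other end of the furan?

I fix my terms before I count anything. Unless something else is named, barriers are counted from the separated molecules and given in electronic energy, in the gas phase, at ωB97M-V/def2-TZVP//B3LYP-D3(BJ)/def2-SVP.

I take the fluoro member as my starting point. Going from the fluoro member to the difluoromethyl member raises the barrier in electronic energy above the separated molecules at ωB97M-V/def2-TZVP//B3LYP-D3(BJ)/def2-SVP in the gas phase by 3.1 kcal/mol, from 20.2 kcal/mol to 23.3 kcal/mol.

Now I look inside each transition state. Charges are IAO charges and bond orders are Wiberg bond orders in the IAO basis, at B3LYP-D3(BJ)/def2-SVP.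

I start at C8, the reacting atom closest to the change. C2-C8 is the bond that forms there. Then I go on to C9-O1. What are the two distances, and what charges sit on the four atoms of these bonds? The two members are about the same in the C2-C8 distance, the C9-O1 distance, the charge on C2, the charge on C9, the charge on C8 and the charge on O1, all at the transition state.

I turn to the difluoromethyl member alone. Which of its two new bonds has come further? C2-C8 is further along than C9-O1 at the transition state of the difluoromethyl member.

Where do the transition states stand along the path? The transition state is central in both members.

Next I go to the end of the step, the bicyclic product. How do the two reaction energies stand? The reaction energy in electronic energy between the separate, relaxed molecules of the two sides at ωB97M-V/def2-TZVP//B3LYP-D3(BJ)/def2-SVP in the gas phase for the difluoromethyl member, -0.3 kcal/mol, is higher than that for the fluoro member, -1.9 kcal/mol.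

I take one more look at the two barriers, now with the energies of the geometry's own method. The barrier in electronic energy above the separated molecules at B3LYP-D3(BJ)/def2-SVP in the gas phase for the fluoro member, 17.6 kcal/mol, is lower than that for the difluoromethyl member, 20.8 kcal/mol.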